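`Cc1cc[cH:6][c:1]([NH:5][C:3]([CH2:4][O:2]c2ccc(/C=C3\SC(=O)NC3=O)cc2)=[O:8])n1`

The part that moves is C3-N5, the bond from the carbonyl carbon C3 to the nitrogen N5: `Cc1cc[cH:6][c:1]([NH:5][C:3]([CH2:4][O:2]c2ccc(/C=C3\SC(=O)NC3=O)cc2)=[O:8])n1`. N5 also carries H5 and the ring carbon C1 of a methylpyridine, while C3 holds O8 and the chain through C4 and the ether oxygen O2 to a benzene ring, which bears the sulfur-containing ring at its far end. What happens when this bond turns? What happens here is a rotation around the carbon-nitrogen bond in an N-aryl amide. Start and end share one drawing, and every bond stays in place. Behind geometries and energies stands OrbMol v2 (a neural network potential).

A forecaster saw only the drawing and reasoned that C3-N5 was an amide bond with partial double character, so turning it had to break the overlap between the nitrogen lone pair and the carbonyl. The start looked unusually well stabilised: it was flat and conjugated, the hydrogen on C6 could touch O8, H5 pointed toward O2 across C4, and the ring nitrogen stayed away from O8. Near the saddle, the forecaster thought, the lone pair could turn instead into the electron-poor pyridine ring and soften the barrier, while the aryloxy group on C4 made the carbonyl more demanding and the lost contacts added a little. The forecaster took the ordinary barrier of a secondary amide in the gas phase and trimmed it for the aryl group. The end looked clearly uphill, with H5 beside O8, the ring crowded against C4 and forced to twist, and both contacts gone. At the saddle, the forecaster pictured the axis losing its double-bond character and stretching toward a single bond.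

Now for the calculation. Barriers count from the first minimum, in gas-phase electronic energy. The turn costs a 15.3 kcal/mol barrier. A single initial conformer underlies the barrier. The guess for the barrier, 17.0 kcal/mol, was 1.7 kcal/mol too high. The step ends 3.8 kcal/mol above its start. That leaves a barrier of 11.5 kcal/mol for the way back. The guess of 6.0 kcal/mol for end minus start ended up 2.2 kcal/mol too high. The potential was trained to match ωB97M-V/def2-TZVPD.

Next comes the axis itself. C3-N5 stands at 1.44 Å at the transition state, against 1.37 Å in the first minimum and 1.37 Å in the second minimum. On the axis at the transition state the forecaster said 1.43 Å, which is 0.01 Å too short. At the saddle point the sum of the three bond angles at N5 comes to about 340°; it is 360° in the first minimum and 357° in the second minimum. In the first minimum C1 stands on the side of O8, and in the second minimum H5 does. The torsion angle O8-C3-N5-H5 is about 180° in the first minimum, 68° at the transition state and about 5° in the second minimum. The torsion O8-C3-N5-C1 goes from about 0° through -64° at the saddle to about 165°. At the transition state C1 and H5 straddle the carbonyl plane and lean toward O8.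

What do the neighbouring bonds do meanwhile? The group joined through C1-N5 turns as well: in the first minimum the twist about C1-N5 (zero when flat) is about 0°, at the transition state about 30°, in the second minimum about 35°. Here that group is the methylpyridine ring. The group joined through C3-C4 turns as well: the torsion N5-C3-C4-O2 goes from about 165° through -176° at the transition state to about -75°. The guess that H5 pointed toward O2 at the start did not hold for this conformer, where O2 lies anti to N5. C3-C4 measures 1.51 Å in the transition structure, against 1.53 Å in the first minimum and 1.53 Å in the second minimum. Just one of the two paths over the top was followed.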